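The groups on and next to the reacting atoms can be read off the reaction as drawn: `C[C@@H:8]1[C:1](=O)[CH:3]=[C:6]1c1ccccc1Cl>>C/[CH:8]=[C:6](\c1ccccc1Cl)[CH:3]=[C:1]=O`. As drawn, from left to right, this step is an electrocyclic ring opening of a cyclobutenone to a vinylketene. The reactant holds one four-membered carbocycle, made up of C1, C3, C6 and C8, with a phenyl ring attached to it. C1 is the carbonyl carbon of that ring: it bears the oxygen by a double bond and is bonded to C3 and C8. C8, next to the carbonyl carbon, bears a methyl group and one hydrogen, and it is the one stereocentre of the reactant. C6 bears the aryl group, a phenyl ring with a chlorine at an ortho position, and is joined to C8 by a single bond and to C3 by the ring double bond. C3 bears one hydrogen and no other substituent. The chlorine stands on the aryl ring, outside the set of reacting atoms.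

Four bonds change between these atoms. C1-C8 breaks, and the four-membered ring opens. C3-C6 drops to a single bond. C1-C3 rises to a double bond. C6-C8 rises to a double bond. No bond forms between atoms that were unbonded in the reactant, and no hydrogen changes its carbon.

The product is an open chain in which C1 bears the oxygen and a double bond to C3, the ketene unit. C8 now bears its methyl group and hydrogen on a double bond to C6, and as drawn the methyl and aryl groups stand on the same side of that bond. C8 is no stereocentre in the product.

Barriers from the reactant at its lowest located minimum, in electronic energy, in the gas phase, on geometries optimised at B3LYP-D3(BJ)/def2-SVP. The barrier of this step: 27.9 kcal/mol at M06-2X/def2-TZVP; 28.4 kcal/mol at ωB97M-V/def2-TZVP; the move, +0.5 kcal/mol. The 578 steps of its class computed alike show +0.8 kcal/mol in the median for that change, eight of ten between +0.4 kcal/mol and +1.2 kcal/mol: this step lies inside that span. Add the class's median to a barrier at M06-2X/def2-TZVP: in eight of ten or more of these steps the sum lay within 0.4 kcal/mol of the barrier at ωB97M-V/def2-TZVP; on a next step of the class allow for as much. Tried on this step: 28.7 kcal/mol expected, 28.4 kcal/mol found at ωB97M-V/def2-TZVP: off by 0.3 kcal/mol, inside the allowance.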